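How far along its path does the saddle point of this step lie, and where does that place the step among the others of its class?

At the reactant end of the path, before any bond has started to change, two separate molecules are present, and the whole change as drawn is `C[N:5]=[N+:4]=[N-:2].CC(=O)O[C:9]1=[CH:3]CCC1>>CC(=O)O[C@:9]12CCC[C@H:3]1[N:5](C)[N:4]=[N:2]2`. As drawn, from left to right, this step is a 1,3-dipolar cycloaddition of an azide to an alkene.

The azide is methyl azide. Its three nitrogens form a chain: N5 carries the methyl group, N4 stands in the middle with a formal positive charge, and N2 is the terminal nitrogen with a formal negative charge. N5-N4 and N4-N2 are both drawn as double bonds. The alkene is a cyclopentene, a carbocycle of five atoms, and its double bond is C3-C9. C9 carries the acetate group through the ester oxygen and is also joined to a ring methylene group. C3 carries one hydrogen and is likewise joined to a ring methylene group. The two alkene carbons therefore differ as drawn: C9 has an oxygen substituent and no hydrogen, and C3 has a hydrogen and no oxygen.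

Two new bonds stand in the product. N5-C3 forms between the methylated nitrogen and the hydrogen-bearing carbon. N2-C9 forms between the terminal nitrogen and the oxygen-bearing carbon. C3-C9 drops to a single bond and becomes the edge shared by two rings: the original carbocycle and a new ring of three nitrogens and two carbons. N5-N4 drops to a single bond, which leaves N5 joined to the methyl group, N4 and C3. N4-N2 is drawn as a double bond on both sides of the arrow. The formal charges of the azide are absent from the product, and every atom of both reactants stays in the one product. C9 now carries the ester oxygen, N2, C3 and a ring methylene carbon. C3 carries its hydrogen, N5, C9 and a ring methylene carbon. Both are stereocentres as drawn. The methyl group on N5 and the acetate group on C9 come through unchanged.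

How far have N5-C3 and N2-C9 come at the saddle point?

At B3LYP-D3(BJ)/def2-SVP in the gas phase: electronic energies, counted from the complex of the two partners; a bond's progress is the share made of its change in Wiberg bond order between the path's two ends. The barrier comes to 19.9 kcal/mol, the reaction energy to -26.6 kcal/mol. At the saddle point N5-C3 measures 2.15 Å (bond order 0.32) and N2-C9 measures 2.19 Å (bond order 0.31). On the mean the two forming bonds have come 33% of their way at the saddle point; the 434 steps of its class computed alike show a median of 35%, eight of ten between 26% and 39%: this step lies inside that span. Cut in two at their median reaction energy, -21.0 kcal/mol, these steps part so: the more downhill half has its saddle points at a median of 34%, the other half at 37%: in this class the bonds have come less far at the saddle points of the more downhill steps; this step is of the more downhill half. Three classes computed alike, in the order of their median reaction energies, each with that median and with the median of how far the bonds have come at its saddle points: 118 steps of the kind a 1,3-dipolar cycloaddition of a nitrile oxide to an alkyne: -76.2 kcal/mol, 18%; this step's own class, 434 steps: -21.0 kcal/mol, 35%; 210 steps of the kind an electrocyclic ring opening of a cyclobutene: -9.5 kcal/mol, 45%.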